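All the forecaster could see was the drawing of the step and the list of bonds that change; no length, bond order or energy from the calculation was in its view.

The step as drawn is `C[C@@H:3]1[CH:8]=[C:5](C2OCCO2)[CH2:4][N:2]=[N:6]1>>C/[CH:3]=[CH:8]\[C:5](C1OCCO1)=[CH2:4].[N:2]#[N:6]`. The step drawn here, read from left to right, is a retro-Diels-Alder loss of dinitrogen from a 3,6-dihydropyridazine to a diene.

Reading the left side first, the reactant is a six-membered ring of C3, N6, N2, C4, C5 and C8. C3 carries a methyl group and is a stereocentre, C4 is a plain methylene, and C5 carries a dioxolane ring. N2 and N6 share a double bond, and so do C5 and C8. On the right side the six-membered ring is gone. C3-N6 and C4-N2 break, C3-C8 and C5-C4 rise to double bonds, C8-C5 drops to a single bond, and N2 and N6 leave as dinitrogen.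

The forecaster reasoned that dinitrogen would be an exceptionally stable fragment to lose and that the conjugated diene left behind would add to the driving force. A fragmentation with so much driving force should have an early transition state. The forecaster pictured the two breaking bonds stretched only moderately at that point, with the ring still recognisable. It reasoned that the leaving nitrogen-nitrogen unit would give up little on the way to the triple bond. The new double bonds should also be partly prepared by the double bonds already in the ring. The barrier should therefore stay below that of a hydrocarbon ring of the same kind. The forecaster expected the substituents to tune the two lengths. The methyl group on C3 should help that carbon as its bond to N6 loosens, so C3-N6 should be the longer of the two at the transition state. The forecaster judged that the dioxolane group on C5 would do little for C4-N2, and that this bond should stay somewhat shorter.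

Now for what the calculation gives, beginning with the climb itself. Barriers are counted from the minimum at the reactant end of the path; unless something else is named they are given in electronic energy with zero-point energy, in the gas phase, at ωB97M-V/def2-TZVP//B3LYP-D3(BJ)/def2-SVP. For this ring the calculation arrives at a barrier in electronic energy with zero-point energy above the minimum at the reactant end of the path at ωB97M-V/def2-TZVP//B3LYP-D3(BJ)/def2-SVP in the gas phase that comes to 14.9 kcal/mol. The blind forecast of 27.0 kcal/mol for the barrier in electronic energy with zero-point energy above the minimum at the reactant end of the path at ωB97M-V/def2-TZVP//B3LYP-D3(BJ)/def2-SVP in the gas phase lies 12.1 kcal/mol over the calculated value. The full step comes with a reaction energy in electronic energy with zero-point energy between the minima at the two ends of the path at ωB97M-V/def2-TZVP//B3LYP-D3(BJ)/def2-SVP in the gas phase that comes to -38.5 kcal/mol.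

Then the two bonds that break. On the methyl side, the path starts with a C3-N6 distance of 1.50 Å at the reactant end of the path and reaches a C3-N6 distance of 1.92 Å at the transition state. The forecast of 2.15 Å for C3-N6 is 0.23 Å longer than the calculated value. The methylene end goes from a C4-N2 distance of 1.49 Å at the reactant end of the path to a C4-N2 distance of 1.82 Å at the transition state. The forecast of 2.05 Å for C4-N2 is 0.23 Å longer than the calculated value.

As for the shape of the path, the path runs in one stage. By bond order is meant the Wiberg bond order in the IAO basis, by charge the IAO charge, at B3LYP-D3(BJ)/def2-SVP. Bond by bond, the two breaking bonds show a bond order of 0.52 for C3-N6 at the transition state and a bond order of 0.59 for C4-N2. The carbon frame shows a bond order of 1.29 for C3-C8, a bond order of 1.25 for C5-C4 and a bond order of 1.54 for C8-C5. The nitrogen pair shows a bond order of 2.39 for N2-N6. C3-N6 has covered 46% of the way to its product bond order, and C4-N2 has covered 40% of the way to its product bond order. The two breaking bonds have made 43% of their change in bond order on average, alongside a synchronicity of 0.93 at the transition state. The position of the transition state on the path comes last. The blind forecast that the transition state would be early does not hold: the transition state is central.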